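Start with what the drawing puts on the reacting atoms: `Fc1cc(F)cc(C[C:4]#[CH:5])c1.Cl[B:1](Cl)[Cl:8]>>Fc1cc(F)cc(C/[C:4](=[CH:5]/[Cl:8])[B:1](Cl)Cl)c1`. C5 is the terminal carbon of the alkyne and carries its hydrogen. C4 is the inner carbon and carries the methylene group that links it to the ring with two fluorines. B1 carries three chlorines, and Cl8 is one of them. What changes? C4-B1 forms, C5-Cl8 forms and B1-Cl8 breaks, while C4-C5 is drawn triple on the left and double on the right.

The step drawn here, read from left to right, is a haloboration of an alkyne, boron and the halogen adding to one side over four centres.

How high is the climb to the saddle point? And is there one answer, or several, depending on what you count? Let us fix the ground. The setting, unless another is named: electronic energy, ωB97M-V/def2-TZVP//B3LYP-D3(BJ)/def2-SVP, the gas phase, with a barrier measured from the separated molecules. The calculation finds a barrier that comes to 19.2 kcal/mol in electronic energy above the separated molecules at ωB97M-V/def2-TZVP//B3LYP-D3(BJ)/def2-SVP in the gas phase.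

Now walk through the kinds of energy, starting from that bare electronic value. Zero-point energy is the vibrational energy that a molecule keeps even in its lowest state. Include it and you have a barrier that comes to 19.8 kcal/mol in electronic energy with zero-point energy above the separated molecules at ωB97M-V/def2-TZVP//B3LYP-D3(BJ)/def2-SVP in the gas phase. What about enthalpy? Here you meet a barrier that comes to 19.5 kcal/mol in enthalpy above the separated molecules at ωB97M-V/def2-TZVP//B3LYP-D3(BJ)/def2-SVP in the gas phase. And free energy? You arrive at a barrier that comes to 32.3 kcal/mol in free energy (harmonic, 1 atm) above the separated molecules at ωB97M-V/def2-TZVP//B3LYP-D3(BJ)/def2-SVP in the gas phase. At the geometry's own level, going from electronic energy to free energy (harmonic, 1 atm) at B3LYP-D3(BJ)/def2-SVP in the gas phase raises the barrier, counted from the separated molecules, by 13.1 kcal/mol. Does the treatment of the low modes matter? Treat them differently and you have a barrier that comes to 33.2 kcal/mol in free energy (low modes after Grimme, 1 atm) above the separated molecules at ωB97M-V/def2-TZVP//B3LYP-D3(BJ)/def2-SVP in the gas phase. Change the standard state and you find a barrier that comes to 30.4 kcal/mol in free energy (harmonic, 1 M) above the separated molecules at ωB97M-V/def2-TZVP//B3LYP-D3(BJ)/def2-SVP in the gas phase, and with the low modes treated as before, a barrier that comes to 31.3 kcal/mol in free energy (low modes after Grimme, 1 M) above the separated molecules at ωB97M-V/def2-TZVP//B3LYP-D3(BJ)/def2-SVP in the gas phase.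

Next, hold the geometries still and change the level. On the geometries optimised at B3LYP-D3(BJ)/def2-SVP, the saddle point's and those of the minima on both sides, the barrier in electronic energy above the separated molecules in the gas phase comes to 14.1 kcal/mol at B3LYP-D3(BJ)/def2-SVP, 18.9 kcal/mol at B3LYP-D3(BJ)/def2-TZVP, 19.1 kcal/mol at M06-2X/6-311+G(d,p), 19.1 kcal/mol at ωB97X-D/6-311+G(d,p) and 19.2 kcal/mol at ωB97M-V/def2-TZVP. How far is each move from the geometry's own level? Take them in turn. In electronic energy in the gas phase, the change from B3LYP-D3(BJ)/def2-SVP to B3LYP-D3(BJ)/def2-TZVP//B3LYP-D3(BJ)/def2-SVP raises the barrier, counted from the separated molecules, by 4.8 kcal/mol. Next, in electronic energy in the gas phase, the change from B3LYP-D3(BJ)/def2-SVP to M06-2X/6-311+G(d,p)//B3LYP-D3(BJ)/def2-SVP raises the barrier, counted from the separated molecules, by 5.0 kcal/mol. Then, in electronic energy in the gas phase, the change from B3LYP-D3(BJ)/def2-SVP to ωB97X-D/6-311+G(d,p)//B3LYP-D3(BJ)/def2-SVP raises the barrier, counted from the separated molecules, by 5.0 kcal/mol.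

What does a continuum around the molecules do? Three models answer that. The barrier, counted from the separated molecules, falls by 2.2 kcal/mol on the way from the gas phase into a conductor-like polarizable continuum model of toluene, at B3LYP-D3(BJ)/def2-SVP, in electronic energy. Next, the barrier, counted from the separated molecules, falls by 4.2 kcal/mol on the way from the gas phase into a conductor-like polarizable continuum model of acetonitrile, at B3LYP-D3(BJ)/def2-SVP, in electronic energy. Then, the barrier, counted from the separated molecules, falls by 3.9 kcal/mol on the way from the gas phase into the SMD (solvation model based on density) continuum model of acetonitrile, at B3LYP-D3(BJ)/def2-SVP, in electronic energy.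

Where does the step lead? The step shows a -11.8 kcal/mol reaction energy in electronic energy between the minima at the two ends of the path at ωB97M-V/def2-TZVP//B3LYP-D3(BJ)/def2-SVP in the gas phase. The calculation also returns a -13.0 kcal/mol reaction energy in electronic energy between the minima at the two ends of the path at B3LYP-D3(BJ)/def2-SVP in the gas phase.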